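`Brc1ccc[n:6][c:4]1[N:5]=[N+:7]=[N-:3]>>Brc1ccc[n:6]2[n:3][n:7][n:5][c:4]12`

`C[Si](C)(C)Cc1ccc[n:6][c:4]1[N:5]=[N+:7]=[N-:3]>>C[Si](C)(C)Cc1ccc[n:6]2[c:4]1[n:5][n:7][n:3]2`

The pair shown is made of two reactions of a single class: each time, from left to right as drawn, an azide-tetrazole ring closure.

The single change between the two structures is one group on the pyridine ring: the bromo member carries a bromine atom at the position where the (trimethylsilyl)methyl member carries a methylene carbon bound to a silicon atom with three methyl groups. On the left-hand side of each reaction stands a pyridine in which the ring carbon C4, bonded to the ring nitrogen N6, bears an azide chain. The chain runs N5, N7, N3, with N5 attached to C4; N7 has a formal positive charge and the terminal atom N3 a formal negative charge. On the right-hand side of each reaction stands an uncharged fused bicycle, a five-membered tetrazole ring sharing an edge with the six-membered ring. C4 and N6 are the two atoms common to both rings. N6-N3 is the new bond, and it closes the ring N6, N3, N7, N5, C4. The drawing breaks no bond, and the two formal charges of the left-hand side are gone. On both sides of each reaction, the changed group stands on the ring carbon next to C4.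

Right-hand side less left-hand side, taken between the reactant and the product, each at its lowest located minimum: that is either member's reaction energy; reaction energies are ranked with their signs, the more negative being the lower, and not ranked at 1.0 kcal/mol or less apart; the same structures, those optimised at B3LYP-D3(BJ)/def2-SVP, are used at both levels; the four reaction energies are electronic energies, computed for the gas phase.

At B3LYP/def2-SVP the reaction energy of the bromo member is 2.7 kcal/mol and that of the (trimethylsilyl)methyl member -0.5 kcal/mol; the difference comes to 3.2 kcal/mol, and the lower value belongs to the (trimethylsilyl)methyl member.

The reaction energies at B3LYP-D3(BJ)/def2-SVP are 2.2 kcal/mol (the bromo member) and -0.9 kcal/mol (the (trimethylsilyl)methyl member); the (trimethylsilyl)methyl member's reaction energy is the lower of the two, by 3.1 kcal/mol.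

The difference, the (trimethylsilyl)methyl member's reaction energy less the bromo member's, is what a formal exchange would cost or give: the (trimethylsilyl)methyl member's reaction forwards together with the bromo member's backwards.

On going from B3LYP/def2-SVP to B3LYP-D3(BJ)/def2-SVP the reaction energy of the bromo member shifts by -0.5 kcal/mol, the one of the (trimethylsilyl)methyl member by -0.4 kcal/mol; the difference reads -3.2 kcal/mol at B3LYP/def2-SVP and -3.1 kcal/mol at B3LYP-D3(BJ)/def2-SVP and so changes by 0.1 kcal/mol.

For this class the count runs over 447 pairs, which draw on 391 reactions: a reaction energy shifts by 0.7 kcal/mol in the median, a difference by 0.1 kcal/mol (sizes only); eight in ten differences change by 0.1 kcal/mol at most; 166 pairs can be ranked at B3LYP/def2-SVP, and at B3LYP-D3(BJ)/def2-SVP the ranking is unchanged in 159, reversed in none and lost, as too close, in 7; this pair is one of the pairs counted for the class.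

For a pair of the class that was not counted, the difference at B3LYP/def2-SVP is kept as the estimate at B3LYP-D3(BJ)/def2-SVP, with 0.1 kcal/mol either way covering eight cases out of ten; in 159 of the 166 ranked pairs the lower member stays the same; for a single reaction energy the median shift is 0.7 kcal/mol: at least twice a difference's 0.1 kcal/mol; the counts compare one setting with the other and give no verdict on either level.

Held against that rule, this pair's difference changes by 0.1 kcal/mol, within the rule's 0.1 kcal/mol; the ranking is the same both times: the (trimethylsilyl)methyl member lies lower at B3LYP/def2-SVP and at B3LYP-D3(BJ)/def2-SVP.

How often such an estimate holds was counted on some computed cases of the class; for further cases it may hold less often.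

The reaction energies are better taken from ωB97M-V/def2-TZVP, which on the same geometries gives -3.7 kcal/mol for the bromo member and -6.6 kcal/mol for the (trimethylsilyl)methyl member. In electronic energy the step for the bromo member is therefore downhill, not uphill.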